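Which atoms join, and which bonds change, in the step `COC(=O)[CH:9]=[N+:4]=[N-:8].CO[C:5]#[CH:2]>>COC(=O)[C@H:9]1[N:4]=[N:8][C:5](OC)=[CH:2]1`?

The ring of atoms in which the bonds change runs through C9, N4, N8, C5 and C2, five atoms in all. The step drawn here, read from left to right, is a 1,3-dipolar cycloaddition of a diazo compound to an alkyne.

The left side holds two molecules. The diazo compound `COC(=O)[CH:9]=[N+:4]=[N-:8]` is methyl diazoacetate, with a formal plus charge on N4 and a formal minus charge on the terminal nitrogen N8; the methyl ester group sits on its carbon C9, which also carries one hydrogen. The alkyne `[CH:2]#[C:5]OC` is methoxyacetylene: a triple bond joins C5 and C2, the methoxy group sits on C5, and C2 is the terminal carbon with one hydrogen.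

The right side holds one molecule, `COC(=O)[C@@H:9]1[CH:2]=[C:5](OC)[N:8]=[N:4]1`, a ring with two neighbouring nitrogens and no formal charges. Two bonds form. In the new bond C9-C2, the ester-bearing carbon joins the hydrogen-bearing end of the alkyne; in the new bond N8-C5, the terminal nitrogen joins the methoxy-bearing carbon. C9-N4 drops to a single bond, and C2-C5 drops to a double bond. No bond between two atoms is lost outright. C9 is now a stereocentre, drawn as one of its two mirror forms.

Throughout this class two molecules become one; geometries, harmonic frequencies and energies are all computed at B3LYP-D3(BJ)/def2-SVP in the gas phase; for both reaction energies the reactant side's energy is taken off the product side's: a difference between the separate, relaxed molecules of the two sides. The electronic reaction energy of this step, -55.1 kcal/mol, becomes -50.3 kcal/mol with zero-point energy: the correction amounts to +4.8 kcal/mol. Joining two molecules into one turns part of their free motion into vibrations; each vibration holds zero-point energy even at absolute zero, and the product side carries more of that energy. Taking every class together, over 22,029 computed steps in which two molecules become one, none larger than 28 non-hydrogen atoms, the corrections have their median at +4.5 kcal/mol; +3.4 kcal/mol to +5.6 kcal/mol holds four in five; a step of an unknown class can go by this: add 4.5 kcal/mol to its electronic reaction energy, give or take 1.1 kcal/mol. That margin comes from the classes counted, most of them cycloadditions, and holds less often outside them. Narrowed to this class (479 counted steps) the median correction is +4.5 kcal/mol and four in five fall between +3.7 kcal/mol and +5.4 kcal/mol; the step told here stands inside that range. On a further step of the class the estimate of the reaction energy with zero-point energy is its electronic reaction energy plus 4.5 kcal/mol, give or take 0.9 kcal/mol (how far that range reaches from its median); a margin here is on the correction alone, not on the reaction energy's own accuracy. This step by the coarser rule: -50.6 kcal/mol, against -50.3 kcal/mol from the calculation, a gap of 0.3 kcal/mol, inside that rule's margin of 1.1 kcal/mol. The class's rule, worked likewise: -55.1 kcal/mol plus 4.5 kcal/mol gives -50.6 kcal/mol, 0.3 kcal/mol from the computed -50.3 kcal/mol, inside the class's margin of 0.9 kcal/mol; on this step neither rule is the closer.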